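How high is the barrier when one aromatic ring turns against its neighbour? Start with the drawings: `[c:1]1([c:8](ccc[n:4]1)[F:2])-[n:5]1[c:7](c(c(OCC)[n:3]1)Cc1ccccc1)[CH3:6]`, case A, and `c12c(nc(cc2)NC(c2[c:11]([CH3:9])[n:17]([n:13]c2)-[c:15]2[c:16](c(Cl)cc[cH:14]2)[F:10])=O)cccc1`, case B. A neural network potential named OrbMol v2 supplied the coordinates and energies. Now find the bond that carries the motion in each drawing. In each the step is the passage of two joined aromatic rings through a common plane. What is alike at that bond? In both, it leaves a nitrogen of a pyrazole ring, N5 in case A and N17 in case B, and it ends on a ring carbon. What differs there? In case A that carbon, C1, belongs to a pyridine ring and is bonded to the ring nitrogen N4, while in case B that carbon, C15, belongs to a benzene ring. Further out, case A carries an ethoxy group and a benzyl group on its pyrazole ring, and case B carries an amide leading to a quinoline on its pyrazole ring and a chlorine on its benzene ring.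

What guards the bond in case A? Of the four atoms beside the axis of case A, N3 is bare, C7 bears a methyl group, N4 is bare and C8 bears a fluorine. Which atoms must get past each other? Going through the plane brings C7 of case A past N4 and N3 past C8. How far do the rings turn? The twist of one ring against the other of case A is about 40° in the starting form, 1° at the top of the barrier and about 40° in the final form. The dihedral angle C7-N5-C1-C8 of case A is 180° at the top of the barrier. Does the frame give way? N5-C1 of case A is 1.40 Å at all three points, and the angle N5-C1-C8 of case A is 121° in the starting form, 123° at the top of the barrier and 121° in the final form. Which atoms meet on the way through? Where C7 of case A passes N4, the nearest approach is H6···N4 at 2.63 Å, and where N3 of case A passes C8, the nearest approach is N3···F2 at 2.61 Å.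

And in case B? Of the four atoms beside the axis of case B, C16 bears a fluorine, C14 bears a hydrogen, C11 bears a methyl group and N13 is bare. Follow the same passage here. Going through the plane brings C11 of case B past C14 and N13 past C16. What about the turn itself? At the top of the barrier the twist of one ring against the other of case B comes to 1°; it is about 70° in the starting form and about 75° in the final form. At the top of the barrier the dihedral angle C11-N17-C15-C16 of case B comes to 179°. What happens to the frame this time? At the top of the barrier N17-C15 of case B comes to 1.43 Å; it is 1.42 Å in the starting form and 1.42 Å in the final form, and the angle N17-C15-C14 of case B stays at 121° throughout. Which atoms meet now? Where C11 of case B passes C14, the nearest approach is H9···H14 at 2.01 Å, and at the top of the barrier, where N13 of case B meets C16, N13···F10 is down to 2.53 Å.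

Now turn to the energies. The zero is the starting minimum, with gas-phase electronic energy. On that scale you meet a climb of 1.7 kcal/mol to the saddle point for case A and a climb of 8.9 kcal/mol to the saddle point for case B. A single starting conformer stands behind each barrier. How do the two ends of each turn compare? End minus start of case A is 0.2 kcal/mol, too little to call one the lower, and end minus start of case B is 0.0 kcal/mol, too little to call one the lower. The potential was built to copy ωB97M-V with def2-TZVPD. How many ways over the top are there? Each molecule has one located saddle point here, and others may exist. Set the two climbs side by side. Case A passes over a barrier 7.2 kcal/mol lower than that of case B. Keep the whole of each drawing in view as you read that figure. These molecules differ in more than the groups next to the axis.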